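In `CO[C:9]1=[CH:4][CH:3]=[CH:7]C1.N#C[C:5]#[CH:6]>>CO[C@@:9]12C[C@@H:7]([CH:3]=[CH:4]1)[C:5](C#N)=[CH:6]2` the bonds that have to be made are C9-C6 and C7-C5, and the bonds that have to give up order are C9-C4, C3-C7 and C6-C5. As drawn, from left to right, this step is a Diels-Alder reaction with an alkyne as the dienophile.

The diene is `CO[C:9]1=[CH:4][CH:3]=[CH:7]C1`, a five-membered ring of carbon atoms. That ring runs through C9, C4, C3 and C7, and one unlabelled methylene carbon joins C7 back to C9. The two ring double bonds are C9-C4 and C3-C7, linked through the single bond C4-C3, and C9 and C7 are the ends of the diene. C9 bears a methoxy group, while C4, C3 and C7 each bear one hydrogen.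

The alkyne is `[CH:6]#[C:5]C#N`, with its triple bond between C5 and C6. C5 bears a cyano group and C6 bears a hydrogen.

As drawn, the methoxy-bearing end of the diene, C9, is joined to the hydrogen-bearing end of the alkyne, C6. The other end of the diene, C7, is joined to the cyano-bearing C5. No bond has to be broken outright. C4-C3 rises to a double bond, C9-C4 drops to a single bond, C3-C7 drops to a single bond, and C6-C5 drops from a triple to a double bond.

The product `CO[C@:9]12[CH:4]=[CH:3][C@H:7](C1)[C:5](C#N)=[CH:6]2` is a bicycle in which the methylene carbon bridges C9 and C7. C9 is now a quaternary carbon bearing the methoxy group, and C7 is a ring-junction carbon bearing its hydrogen.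

Gas phase, electronic energies, barriers from the separated molecules; the geometries come from B3LYP-D3(BJ)/def2-SVP. -7.8 kcal/mol: by so much this step's barrier moves from B3LYP/def2-SVP, 19.0 kcal/mol, to B3LYP-D3(BJ)/def2-SVP, 11.2 kcal/mol. Over 78 steps of the class, computed alike, that change has a median of -8.5 kcal/mol; its middle eight tenths run from -9.8 kcal/mol to -7.3 kcal/mol: this step lies inside that span. Add the class's median to a barrier at B3LYP/def2-SVP: in eight of ten or more of these steps the sum lay within 1.3 kcal/mol of the barrier at B3LYP-D3(BJ)/def2-SVP; on a next step of the class allow for as much. For this step too the sum came within the allowance: 10.5 kcal/mol, 0.7 kcal/mol from its barrier at B3LYP-D3(BJ)/def2-SVP; taken as it is, the barrier at B3LYP/def2-SVP misses that at B3LYP-D3(BJ)/def2-SVP by 7.8 kcal/mol; this step is itself among the 78 steps counted.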